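Which bonds have to be made and broken between the named atoms of `C[C:6](C)=[CH2:8].C=C[NH:3][CH3:2]>>C=C[N:3]=[CH2:2].C[CH:6](C)[CH3:8]`?

In this step two carbon-hydrogen bonds form, a carbon-hydrogen bond breaks, a hydrogen-nitrogen bond breaks, a carbon-nitrogen single bond becomes a double bond and a carbon-carbon double bond becomes a single bond; the steps of its class, steps that start from two molecules, taken from a public data set and computed anew, all share this pattern of bonds between the same elements. Membership goes by the changing bonds and by which of them share an atom, not by what else the molecules bear; the largest member has 10 non-hydrogen atoms.

What are the two molecules? One is an alkene: C6 carries two methyl groups and is doubly bonded to C8, a methylene end. The other is an amine with a single hydrogen on its nitrogen: N3 carries H3, a vinyl group and the methyl carbon C2, and H2 is one of the three hydrogens on C2.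

Which hydrogen ends up on which carbon of the alkene? C6-H3 forms and H3-N3 breaks, which puts the hydrogen of the nitrogen on the carbon with the two methyl groups. C8-H2 forms and H2-C2 breaks, which puts a hydrogen of the methyl carbon on the methylene end. The two bonds that break sit on neighbouring atoms, C2 and N3, and the two bonds that form sit on neighbouring atoms, C6 and C8.

What becomes of the bonds between the heavier atoms? C2-N3 rises to a double bond, and C6-C8 drops to a single bond.

How are the reacting atoms linked at the saddle point? C6, C8, H2, C2, N3 and H3 form a ring of six atoms there.

What is new in the products? One is an imine, in which N3 bears the vinyl group and a double bond to C2, now a methylene end. The other is a saturated hydrocarbon, in which C6 bears the former H3 and C8 is a third methyl group.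

The two barriers told here count from the separated molecules; in this class two molecules meet at the saddle point; all at B3LYP-D3(BJ)/def2-SVP, geometries and harmonic frequencies too, as ideal gases at 298.15 K and 1 atm each.

Zero-point energy, thermal enthalpy and entropy all change on the way up; the first two changes, and minus the temperature times the third, make the electronic barrier a free energy of activation.

This step has an electronic barrier of 40.9 kcal/mol; in free energy it stands at 49.6 kcal/mol: a correction of +8.7 kcal/mol.

The entropy term alone comes to +12.8 kcal/mol: at the saddle point two molecules move as one unit, and free motion has turned into vibration.

51 steps counted for the class: a median correction of +8.4 kcal/mol, four in five between +7.5 kcal/mol and +9.2 kcal/mol; this step's correction lies inside that range.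

Adding 8.4 kcal/mol to the electronic barrier of each of these steps gave the one in free energy to within 0.9 kcal/mol in at least four cases in five: the margin to keep.

Tried on this step: 40.9 kcal/mol and 8.4 kcal/mol add up to 49.3 kcal/mol; the calculation gives 49.6 kcal/mol: 0.3 kcal/mol off, inside the margin. With the geometries unchanged, a better level, ωB97M-V/def2-TZVP, gives this step an electronic barrier of 51.4 kcal/mol.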